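I start with the drawing. The methylsulfonyl member is `CS(=O)(=O)[N:4]=[N+:2]=[N-:6].FC(F)[C:3]#[CH:1]>>CS(=O)(=O)[n:4]1[n:2][n:6][c:3](C(F)F)[cH:1]1`. The methyl member is `C[N:4]=[N+:2]=[N-:6].FC(F)[C:3]#[CH:1]>>C[n:4]1[n:2][n:6][c:3](C(F)F)[cH:1]1`. One group differs, and it stands on N4. The rest is shared: the chain runs N4, N2, N6, the difluoromethyl group sits on C3, and a hydrogen sits on C1. C1 and C3 are joined by a triple bond as drawn. Two bonds form, N4-C1 and N6-C3. The product has a ring of five atoms. The varied group sits directly on N4, an atom that gains a bond. N6, at the other end of the chain, carries no group at all.

I write down what is open. What does this swap do to the barrier? Does N4-C1, at the changed atom, respond? Does N6-C3, two atoms along the chain, respond? Where does the step end in each member?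

I need the convention for the energies now: here the level is ωB97M-V/def2-TZVP//B3LYP-D3(BJ)/def2-SVP in the gas phase, energies are told in electronic energy and a barrier is measured from the separated molecules, save where something else is named. Now the barrier itself. Going from the methylsulfonyl member to the methyl member lowers the barrier in electronic energy above the separated molecules at ωB97M-V/def2-TZVP//B3LYP-D3(BJ)/def2-SVP in the gas phase by 1.4 kcal/mol, from 18.3 kcal/mol to 16.9 kcal/mol.

Next I look inside each transition state. For the progress of a bond, the bond orders are of Wiberg's kind, in the IAO basis, at B3LYP-D3(BJ)/def2-SVP. I take the methylsulfonyl member and begin at the changed atom, with N4-C1 set against N6-C3. N4-C1 at the transition state of the methylsulfonyl member, 2.15 Å, is shorter than N6-C3, 2.19 Å. Progress comes next for this pair of bonds. N4-C1 and N6-C3 are about equally far along at the transition state of the methylsulfonyl member.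

I move to the methyl group on N4 and ask the same two things. N6-C3 at the transition state of the methyl member, 2.22 Å, is longer than N4-C1, 2.16 Å. For progress, N4-C1 and N6-C3 are about equally far along at the transition state of the methyl member.

I set the two members side by side. The two members are about the same in the N4-C1 distance, the N6-C3 distance, the mean share of their change in bond order that the two forming bonds have made and the synchronicity, all at the transition state. Where on the path do these saddle points sit? The transition state is early in both members.

The end of the step remains. Each product carries its varied group on N4 of the new ring. The reaction energy in electronic energy between the separate, relaxed molecules of the two sides at ωB97M-V/def2-TZVP//B3LYP-D3(BJ)/def2-SVP in the gas phase for the methyl member, -80.3 kcal/mol, is lower than that for the methylsulfonyl member, -69.7 kcal/mol.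

I close with the barriers from the method that made the geometries. The barrier in electronic energy above the separated molecules at B3LYP-D3(BJ)/def2-SVP in the gas phase for the methylsulfonyl member, 12.5 kcal/mol, and that for the methyl member, 11.8 kcal/mol, are about the same.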